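The forecaster could see the structures and the bonds that change, and it could see no number of the calculation. The step on view was `CC(C)(C)C[C:5][O:3]C.C[SiH3:1]>>CC(C)(C)C[C@@H:5]([O:3]C)[SiH2:1]C`. As drawn, from left to right, this step is an insertion of a singlet carbene into the Si-H bond of a hydrosilane. To name the two molecules, partner A is `C[O:3][C:5]CC(C)(C)C`, which bears O3 and C5, and partner B is `C[SiH3:1]`, which bears Si1 and H1. In partner A, C5 carries O3 of a methoxy group and a neopentyl group, and it bears no hydrogen. In partner B, Si1 carries a methyl group and three hydrogens, H1 among them. In the product, C5 bears O3, Si1, the former H1 and the neopentyl group. From these drawings one can read that C5-Si1 and C5-H1 form and that Si1-H1 breaks.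

The forecaster reasoned that the lone pair of O3 would donate into the empty p orbital of C5. It reasoned that C5 should then be less electrophilic than the carbon of a bare alkylcarbene, and it expected the insertion to cost more on that account. The forecaster pictured H1 moving to C5 ahead of Si1, and it expected C5-H1 to be substantially developed at the transition state. It expected C5-Si1 to remain long at that point since silicon would trail the hydrogen. The forecaster reasoned that a strongly exergonic step should pass through an early transition state. The forecaster judged that the damping by the methoxy group and the ease of this insertion would combine in one barrier, counted from a prereactive complex. It guessed a value for that barrier, a value for each of the two forming bonds and an early position on the path.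

Now the height of the climb. Barriers are counted from the complex of the two partners; unless something else is named they are given in free energy (harmonic, 1 atm), in the gas phase, at B3LYP-D3(BJ)/def2-SVP. The same structures can be scored again with three further functionals. The first gives a barrier of 7.0 kcal/mol in free energy (harmonic, 1 atm) above the complex of the two partners at M06-2X/6-31G(d)//B3LYP-D3(BJ)/def2-SVP in the gas phase. The second gives a barrier of 5.5 kcal/mol in free energy (harmonic, 1 atm) above the complex of the two partners at PBE0-D3(BJ)/def2-TZVP//B3LYP-D3(BJ)/def2-SVP in the gas phase. The third gives a barrier of 8.3 kcal/mol in free energy (harmonic, 1 atm) above the complex of the two partners at ωB97M-V/def2-TZVP//B3LYP-D3(BJ)/def2-SVP in the gas phase. Last stands a barrier of 7.1 kcal/mol in free energy (harmonic, 1 atm) above the complex of the two partners at B3LYP-D3(BJ)/def2-SVP in the gas phase. The blind forecast of 9.0 kcal/mol for the barrier in free energy (harmonic, 1 atm) above the complex of the two partners at B3LYP-D3(BJ)/def2-SVP in the gas phase came out 1.9 kcal/mol too high, which counts as a hit. The step as a whole carries a reaction energy of -58.5 kcal/mol in free energy (harmonic, 1 atm) between the minima at the two ends of the path at B3LYP-D3(BJ)/def2-SVP in the gas phase.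

What goes into the climb can be split by partner. The electronic distortion energy of partner B at B3LYP-D3(BJ)/def2-SVP in the gas phase, 6.4 kcal/mol, is larger than that of partner A, 3.0 kcal/mol. Against that stands an electronic interaction energy of -10.9 kcal/mol between the two distorted partners at the transition state at B3LYP-D3(BJ)/def2-SVP in the gas phase.

The geometry of the saddle point comes next, and the structure has a single imaginary frequency of 96i cm-1. Turning to the new bond to silicon, the optimised structure shows a C5-Si1 distance of 2.32 Å at the transition state. The forecast of 2.50 Å for C5-Si1 came out 0.18 Å too long. From there the path goes on to a C5-Si1 distance of 1.91 Å at the product end of the path. The other new bond stands at a C5-H1 distance of 2.17 Å at the transition state. The forecast of 1.55 Å for C5-H1 came out 0.62 Å too short. Its end point on the path is a C5-H1 distance of 1.11 Å at the product end of the path. The breaking bond runs from an Si1-H1 distance of 1.49 Å at the reactant end of the path to an Si1-H1 distance of 1.53 Å at the transition state. In the motion across the saddle, of the stretching of the three forming and breaking bonds in the imaginary mode, C5-Si1 makes up 58%. For the carbon-hydrogen contact, of the stretching of the three forming and breaking bonds in the imaginary mode, C5-H1 makes up 40%.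

The electronic side can be read from the frontier orbitals and from the charges. The gap from the HOMO of partner A to the LUMO of partner B at B3LYP-D3(BJ)/def2-SVP, 6.2 eV, is smaller than the gap from the HOMO of partner B to the LUMO of partner A at B3LYP-D3(BJ)/def2-SVP, 8.0 eV. Charges are IAO charges and bond orders are Wiberg bond orders in the IAO basis. Between the partners, partner A has given up 0.14 e of charge at the transition state, and partner B has taken up 0.14 e of charge at the transition state. On the carbon centre the calculation shows a charge of 0.02 e on C5 at the reactant end of the path and then a charge of 0.07 e on C5 at the transition state.

How far has each bond come at the saddle point? The structure has C5-Si1 with a bond order of 0.35, C5-H1 with a bond order of 0.11 and Si1-H1 with a bond order of 0.81. The bond between oxygen and the carbene carbon appears as O3-C5 with a bond order of 1.43. Counted as progress, C5-Si1 stands at 35% of its change in bond order, C5-H1 stands at 11% of its change in bond order and Si1-H1 stands at 15% of its change in bond order. The forecaster's guess that H1 would move to C5 ahead of Si1 does not hold: C5-Si1 is further along than C5-H1. The three forming and breaking bonds have made 20% of their change in bond order on average. The blind forecast that the transition state would be early holds: the transition state is early.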